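`C[C:8]1=[CH:1][CH:9]=[C:5](C(=O)C(F)(F)F)[CH2:4][S:7](=O)(=O)[CH2:2]1`

C4-S7 and C2-S7 are the two bonds to break in `C[C:8]1=[CH:1][CH:9]=[C:5](C(=O)C(F)(F)F)[CH2:4][S:7](=O)(=O)[CH2:2]1>>C[C:8](/[CH:1]=[CH:9]\[C:5](C(=O)C(F)(F)F)=[CH2:4])=[CH2:2].O=[S:7]=O`, and no new pair of atoms is joined.

As drawn, from left to right, this step is a cheletropic loss of sulfur dioxide from a 2,7-dihydrothiepine 1,1-dioxide to a hexa-1,3,5-triene whose middle double bond is cis along the chain.

What is the reactant? It is `C[C:8]1=[CH:1][CH:9]=[C:5](C(=O)C(F)(F)F)[CH2:4][S:7](=O)(=O)[CH2:2]1`, a seven-membered ring of one sulfur and six carbons. Going round from the sulfur, the ring runs S7, C2, C8, C1, C9, C5, C4 and back to S7.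

What does the sulfur carry? S7 is a sulfone sulfur: it bears two oxygens, each drawn with a double bond, and its two remaining bonds are the ones that break.

Where are the double bonds of the ring? C1-C8 and C5-C9 are drawn double, and C9-C1 is the single bond between them.

What sits at the reacting atoms? C2 and C4 are ring methylene carbons with two hydrogens each. C8, the neighbour of C2, bears a methyl group. C5, the neighbour of C4, bears a trifluoroacetyl group, a ketone carbonyl joined to a trifluoromethyl group. C1 and C9 bear one hydrogen each.

What leaves? S7 departs with its two oxygens as sulfur dioxide, `O=S=O`.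

What is new in the open chain, `[CH2:2]=[C:8](C)/[CH:1]=[CH:9]\[C:5](=[CH2:4])C(=O)C(F)(F)F`? The seven-membered ring is gone, and C2 and C4 are now terminal methylene ends. C8-C2 and C4-C5 each rise to a double bond, and C9-C1 rises to a double bond as well. C1-C8 and C5-C9 drop to single bonds.

The geometries come from B3LYP-D3(BJ)/def2-SVP; the barriers, electronic energies in the gas phase, count from the reactant at its lowest located minimum. The barrier of this step: 22.2 kcal/mol at B3LYP-D3(BJ)/def2-SVP; 38.3 kcal/mol at ωB97M-V/def2-TZVP; the move, +16.1 kcal/mol. In its class 137 steps are computed alike, median move +16.9 kcal/mol; eight of ten moves range from +16.2 kcal/mol to +17.3 kcal/mol: this step lies under the lower end of that span. Add the class's median to a barrier at B3LYP-D3(BJ)/def2-SVP: in eight of ten or more of these steps the sum lay within 0.7 kcal/mol of the barrier at ωB97M-V/def2-TZVP; on a next step of the class allow for as much. This step itself: 22.2 kcal/mol at B3LYP-D3(BJ)/def2-SVP against 38.3 kcal/mol at ωB97M-V/def2-TZVP, 16.1 kcal/mol apart; with the median added 39.1 kcal/mol, 0.8 kcal/mol apart: outside the allowance. This step belongs to the 137 steps counted.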